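`C/[N:9]=[N+:2](\C)[N-:3]C(=O)C(F)(F)F.C[CH:6]=[CH2:4]>>C[N:9]1[N:2](C)[N:3](C(=O)C(F)(F)F)[C@@H:6](C)[CH2:4]1`

`CCOC(=O)[N-:3]/[N+:2](C)=[N:9]/C.C[CH:6]=[CH2:4]>>CCOC(=O)[N:3]1[N:2](C)[N:9](C)[CH2:4][C@@H:6]1C`

The two reactions shown share their class: either one, taken from left to right as drawn, is a 1,3-dipolar cycloaddition of an azimine to an alkene.

Both the trifluoroacetyl member and the ethoxycarbonyl member start from the same alkene and the same open chain of three nitrogens. On the left-hand side of each stand two separate molecules. One is the alkene, with a methyl group on C6 and a methylene end at C4. The other is the azimine, the chain N9, N2, N3: N9 carries a methyl group and is double-bonded to N2, N2 carries a methyl group and the formal plus charge, and N3 carries the formal minus charge. On the right-hand side of each stands one molecule, a saturated five-membered ring of N9, N2, N3, C6 and C4, with the formal charges gone. Two new bonds appear there: N9-C4 forms and N3-C6 forms. N9-N2 drops to a single bond, and C4-C6 drops to a single bond. The one group that is changed stands on N3: a trifluoroacetyl group in the trifluoroacetyl member, an ethoxycarbonyl group in the ethoxycarbonyl member. On both sides of each reaction it sits directly on N3, an atom whose bonds change.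

The four numbers rest on the structures optimised in the gas phase; which member has the lower, that is the more negative, reaction energy is said only for differences above 1.0 kcal/mol; the reaction energies compared are electronic ones, from the single level B3LYP-D3(BJ)/def2-SVP; for both members the reaction energy is taken between the separate, relaxed molecules of the two sides, right-hand side less left-hand side.

Taken in the gas phase, the reaction energy is -49.9 kcal/mol in the trifluoroacetyl member's case and -48.2 kcal/mol in the ethoxycarbonyl member's, so that the trifluoroacetyl member lies 1.7 kcal/mol lower.

The reaction energies in a conductor-like polarizable continuum model of acetonitrile are -43.1 kcal/mol (the trifluoroacetyl member) and -43.3 kcal/mol (the ethoxycarbonyl member), 0.2 kcal/mol from each other: no lower member is named.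

The difference, the ethoxycarbonyl member's reaction energy less the trifluoroacetyl member's, is itself a reaction energy: that of a formal exchange, the ethoxycarbonyl member's reaction run forwards and the trifluoroacetyl member's run backwards.

Putting the conductor-like model of acetonitrile in place of the gas phase shifts the trifluoroacetyl member's reaction energy by +6.8 kcal/mol and the ethoxycarbonyl member's by +4.9 kcal/mol; the difference was +1.7 kcal/mol and becomes -0.2 kcal/mol: a change of 1.9 kcal/mol.

The count for this class covers 289 pairs built from 214 reactions: signs aside, the median is 6.1 kcal/mol for a reaction energy's shift and 1.0 kcal/mol for a difference's change, and 1.7 kcal/mol bounds the change in eight pairs out of ten; a lower member is named in the gas phase in 224 pairs; in the conductor-like model of acetonitrile that member stays lower in 193, gives way in 1, and the call is too close in 30; this pair is part of that count.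

If the pair is a new one of this class, the difference in the gas phase serves as the estimate in the conductor-like model of acetonitrile, to within 1.7 kcal/mol eight times out of ten; in 193 of the 224 ranked pairs the lower member stays the same; one reaction energy alone shifts by 6.1 kcal/mol in the median, at least double the 1.0 kcal/mol of a difference; the accuracy of the continuum model is not what these counts test.

In this pair the difference changes by 1.9 kcal/mol, outside the rule's 1.7 kcal/mol; and a ranking is possible in the gas phase (the trifluoroacetyl member lower) but not in the conductor-like model of acetonitrile.

How often such an estimate holds was counted on some computed cases of the class; for further cases it may hold less often.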